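`C[C:8](C)([O:1]O)[C:2](O)=[O:4]`

Start with the bonds, because you can read them straight off the two drawings. C2-O1 forms. C8-O4 forms. C8-O1 breaks. And C2-O4, drawn as the carbonyl double bond of the acid group, drops to a single bond. Here is the whole step with its labels: `C[C:8](C)([O:1]O)[C:2](O)=[O:4]>>C[C:8]1(C)[O:4][C:2]1(O)[O:1]O`.

What does that mean for the skeleton? In `C[C:8](C)([O:1]O)[C:2](=[O:4])O` the hydroperoxy group hangs on C8 through O1, and C8 also carries two methyl groups and the carboxyl carbon C2. In `C[C:8]1(C)[O:4][C:2]1(O)[O:1]O` the hydroperoxy group sits on C2, while O4 bridges C8 and C2, so a three-membered ring of C8, O4 and C2 has closed. The hydroperoxy group has moved over to the neighbouring carbon, and the carbonyl oxygen has gone the opposite way.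

Which atoms take part at the saddle point? C8, O1, C2 and O4: there the reacting atoms form a ring of four.

Now you need an energy, and an energy always belongs to some level. Keep the convention in mind: what follows is electronic energy at B3LYP-D3(BJ)/def2-SVP in the gas phase wherever nothing else is named, with each barrier counted from the minimum at the reactant end of the path. The saddle point and the minima on both sides of it were optimised at that level, and every other level enters as a single point on those structures.

So here are the questions for you. How much of the barrier belongs to the dispersion term? What happens to the barrier when you go over to each of the two other levels? And how high is the barrier at each of them?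

Take the dispersion term to begin with: at B3LYP-D3(BJ)/def2-SVP, in electronic energy, the D3(BJ) dispersion term moves the barrier, counted from the minimum at the reactant end of the path, by 0.2 kcal/mol, which counts as about the same.

Next you change the level itself. The calculation gives this result: in electronic energy in the gas phase, the change from B3LYP-D3(BJ)/def2-SVP to M06-2X/def2-TZVP//B3LYP-D3(BJ)/def2-SVP raises the barrier, counted from the minimum at the reactant end of the path, by 6.0 kcal/mol. And the remaining level? The calculation finds that in electronic energy in the gas phase, the change from B3LYP-D3(BJ)/def2-SVP to ωB97M-V/def2-TZVP//B3LYP-D3(BJ)/def2-SVP raises the barrier, counted from the minimum at the reactant end of the path, by 3.3 kcal/mol.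

With the shifts in hand, you can look at the barriers themselves, in the same order of levels. The calculation finds that, with the saddle point and the minima on both sides kept as optimised at B3LYP-D3(BJ)/def2-SVP, the barrier in electronic energy above the minimum at the reactant end of the path in the gas phase comes to 65.0 kcal/mol at B3LYP-D3(BJ)/def2-SVP, 64.8 kcal/mol at B3LYP/def2-SVP, 71.0 kcal/mol at M06-2X/def2-TZVP and 68.3 kcal/mol at ωB97M-V/def2-TZVP.

What about the energy of the product end of the path? At the geometry's own level the calculation gives a reaction energy of 35.7 kcal/mol in electronic energy between the minima at the two ends of the path at B3LYP-D3(BJ)/def2-SVP in the gas phase. Leave the dispersion term out and you have a reaction energy of 34.8 kcal/mol in electronic energy between the minima at the two ends of the path at B3LYP/def2-SVP//B3LYP-D3(BJ)/def2-SVP in the gas phase. The next level gives a reaction energy of 33.3 kcal/mol in electronic energy between the minima at the two ends of the path at M06-2X/def2-TZVP//B3LYP-D3(BJ)/def2-SVP in the gas phase. The remaining one gives a reaction energy of 34.5 kcal/mol in electronic energy between the minima at the two ends of the path at ωB97M-V/def2-TZVP//B3LYP-D3(BJ)/def2-SVP in the gas phase.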